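What is the barrier of the step `N#C[C:4]1=[C:5](c2cccc(F)c2)[C@H:3]2O[C@@H:2]1[CH:8]=[CH:1]2>>N#C[c:4]1[c:5](-c2cccc(F)c2)[cH:3]o[cH:2]1.[CH:1]#[CH:8]`, and where does it stand among the steps of its class?

As drawn, from left to right, this step is a retro-Diels-Alder loss of an alkyne from a 7-oxanorbornadiene to a furan.

The reactant carries its two substituents on neighbouring carbons: C4 bears the cyano group, C5 bears the meta-fluorophenyl group, and C5-C4 is drawn as a double bond. Next to these two carbons stand the bridgehead atoms: C5 is bonded to C3, and C4 is bonded to C2. C3 and C2 each bear one hydrogen, and each is bonded to the bridging oxygen atom. The remaining two ring carbons, C1 and C8, each bear one hydrogen and no substituent; C1 is bonded to C3, C8 is bonded to C2, and C8-C1 is drawn as the other ring double bond. The carbon skeleton is a six-membered ring, and one oxygen atom bridges two opposite carbons of it. One of its two double bonds carries both substituents, the other hydrogens alone.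

Two bonds break in the same step, C3-C1 and C2-C8, and no atoms that were apart become bonded. The bonds from the bridgeheads to the oxygen atom stay in place. C1 and C8 leave as ethyne, with C8-C1 now a triple bond. What remains of the skeleton is a five-membered ring holding the oxygen atom. In this furan, C3-C5 rises to a double bond, C4-C2 rises to a double bond, and C5-C4 drops to a single bond.

The geometries come from B3LYP-D3(BJ)/def2-SVP; the barriers, electronic energies in the gas phase, count from the reactant at its lowest located minimum. The barrier of this step: 40.0 kcal/mol at B3LYP/def2-SVP; 39.6 kcal/mol at B3LYP-D3(BJ)/def2-SVP; the move, -0.4 kcal/mol. The class's own record, 193 steps computed alike: a median move of 0.0 kcal/mol, eight of ten from -0.5 kcal/mol to +0.7 kcal/mol: this step lies inside that span. A small median move, 0.0 kcal/mol: what counts on a next step of this class computed alike is the allowance, 0.7 kcal/mol around the barrier at B3LYP/def2-SVP with the median added: it held in eight of ten or more of these steps. For this step the sum is 40.0 kcal/mol and the barrier at B3LYP-D3(BJ)/def2-SVP 39.6 kcal/mol: 0.4 kcal/mol apart, within the allowance; taken as it is, the barrier at B3LYP/def2-SVP misses that at B3LYP-D3(BJ)/def2-SVP by 0.4 kcal/mol; this step is itself among the 193 steps counted.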